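In `O=C(C(F)(F)F)/[CH:2]=[S+:6]/[O-:8].CCOC[C:1]#[CH:3]>>CCOC[C:1]1=[CH:3][C@H:2](C(=O)C(F)(F)F)[S:6][O:8]1` the bonds to be made are C2-C3 and O8-C1, and no bond is drawn as breaking. C2-S6 drops to a single bond, and C3-C1 goes from a triple to a double bond. As drawn, from left to right, this step is a 1,3-dipolar cycloaddition of a sulfine (a thiocarbonyl oxide) to an alkyne. This sulfine has two forms, and this step starts from the one with the larger group on carbon across from the oxygen; its barrier and reaction energy count from that form alone. Of the two molecules, partner A is `O=C(/[CH:2]=[S+:6]/[O-:8])C(F)(F)F`, which bears C2, S6 and O8, and partner B is `[CH:3]#[C:1]COCC`, which bears C1 and C3.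

In partner A, S6 carries a formal positive charge and O8 a formal negative charge. C2 bears one hydrogen and a carbonyl group that ends in a trifluoromethyl group. In partner B, C3 bears a hydrogen and C1 carries the ethoxymethyl chain. The three atoms C2, S6 and O8 meet the two atoms C1 and C3, so a five-membered ring closes, with S6 and O8 as neighbours in it.

Several questions are open. Is there a halt on the way from the reactants to the ring? The path has a single stage. How long are the two new contacts at the transition state? The optimised structure has lengths of 2.17 Å for C2-C3 and 2.17 Å for O8-C1 at the transition state. The finished ring has C2-C3 at 1.52 Å at the product end of the path and O8-C1 at 1.35 Å.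

How far has each bond come? Charges are IAO charges and bond orders are Wiberg bond orders in the IAO basis, at B3LYP-D3(BJ)/def2-SVP. In the calculation, the bond order of C2-C3 at the transition state, 0.36, is larger than that of O8-C1, 0.29. The bonds already present stand at a C2-S6 bond order of 1.27 at the transition state, a C3-C1 bond order of 2.45 and an S6-O8 bond order of 1.19. Where, then, does this point lie between reactants and product? On average the two forming bonds stand at 31% of their change in bond order, and the transition state is early.

Which partner gives electrons on the way there? Partner B has given up 0.11 e of charge at the transition state, and partner A has taken up 0.11 e of charge at the transition state.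

What does it cost to bend each partner into shape? For the energies, the level is ωB97X-D/def2-SVP//B3LYP-D3(BJ)/def2-SVP in the gas phase, the energies are given in free energy (low modes after Grimme, 1 M) and a barrier is counted from the separated molecules, unless something else is named. On the price of bending, the electronic distortion energy of partner B at B3LYP-D3(BJ)/def2-SVP in the gas phase, 10.1 kcal/mol, is smaller than that of partner A, 12.5 kcal/mol. Opposite this cost stands an electronic interaction energy of -13.2 kcal/mol between the two distorted partners at the transition state at B3LYP-D3(BJ)/def2-SVP in the gas phase. The electronic profile of the step has a barrier of 9.5 kcal/mol at B3LYP-D3(BJ)/def2-SVP in the gas phase, in electronic energy, above the separated molecules.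

How high is the climb in free energy, and where does the step end? The calculated climb is a barrier of 28.0 kcal/mol at ωB97X-D/def2-SVP//B3LYP-D3(BJ)/def2-SVP in the gas phase, in free energy (low modes after Grimme, 1 M), above the separated molecules. The ring product lies at the end of the path, with a reaction energy of -54.8 kcal/mol at ωB97X-D/def2-SVP//B3LYP-D3(BJ)/def2-SVP in the gas phase, in free energy (low modes after Grimme, 1 M), between the separate, relaxed molecules of the two sides. Oxidised sulfur needs a larger basis than def2-SVP. For steps of this kind the more reliable ωB97M-V/def2-TZVP puts the reaction energy about 16 kcal/mol higher than ωB97X-D/def2-SVP does, which would make it about -39 kcal/mol in free energy for this step. For steps of this kind ωB97M-V/def2-TZVP puts the barrier about 5 kcal/mol higher than ωB97X-D/def2-SVP does.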